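The bonds to be made and broken, named by their atom labels, can be read from `C[Si:9](C)(C)[CH2:1][C:8](c1ccc(Cl)cc1)=[O:3]>>C[Si:9](C)(C)[O:3][C:8](c1ccc(Cl)cc1)=[CH2:1]`. As drawn, from left to right, this step is a 1,3-shift of a silyl group from carbon to oxygen.

What does the reactant hold at the reacting atoms? It is a ketone. C8 is the carbonyl carbon: it carries O3, the methylene carbon C1 and a six-membered benzene ring with a chlorine atom at the para position. C1 bears two hydrogens, and its other two neighbours are C8 and Si9. Si9 carries three methyl groups, and C1 is its fourth neighbour. O3 has one neighbour, C8.

Which bonds change? Si9-C1 breaks and Si9-O3 forms, the new bond standing on the carbonyl oxygen. That is one bond lost and one bond made. C8-O3 drops to a single bond, and C1-C8 rises to a double bond.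

Which atoms lie outside these changes? The three methyl groups stay on Si9, the two hydrogens stay on C1, and the chlorinated ring stays on C8. Neither structure carries a formal charge, and both are single neutral molecules with the same atoms.

What is new in the product? It is a silyl enol ether. C1 is now a terminal methylene end, doubly bonded to C8, and O3 now bridges C8 and Si9, which bears its three methyl groups and O3.

Counted from the reactant at its lowest located minimum: electronic energies, gas phase, geometries from B3LYP-D3(BJ)/def2-SVP throughout.

From B3LYP/def2-SVP to B3LYP-D3(BJ)/def2-SVP this step's barrier goes from 32.4 kcal/mol to 33.7 kcal/mol: by +1.3 kcal/mol. Over 83 steps of the class, computed alike, that change has a median of +1.0 kcal/mol; its middle eight tenths run from +0.1 kcal/mol to +1.7 kcal/mol: this step lies inside that span. In eight of ten or more of these steps the class's median, added to the barrier at B3LYP/def2-SVP, gave the barrier at B3LYP-D3(BJ)/def2-SVP to within 0.9 kcal/mol: on a next step of the class computed alike allow for that much. This step's own sum, 33.4 kcal/mol, misses its barrier at B3LYP-D3(BJ)/def2-SVP by 0.3 kcal/mol: within the allowance; without the median added the miss is 1.3 kcal/mol; this step is itself among the 83 steps counted.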